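As drawn, the reactant `[H]/N=[CH:5]\[CH:8]=[C:9](\C)[O:1]C` carries an imine carbon, C5, bonded to the vinylic carbon C8. Its neighbour C9 bears a methyl group and the methoxy oxygen O1. The products are `[H]/N=[CH:5]\[O:1]C` and `C[C:9]#[CH:8]`. Setting the two sides next to each other, C5-O1 forms, C8-C5 breaks and C9-O1 breaks. The four reacting atoms C5, C8, C9 and O1 make up a four-membered ring at the saddle point.

The forecaster reasoned that a four-centre arrangement of this kind is awkward for the orbitals involved and that the barrier should therefore be very high. It reasoned that the imine makes C5 receptive to the incoming oxygen, but that this help should be slight. The forecaster judged the trade of bonds to be a poor one and expected a product-like saddle point. The forecaster thought that the loss of C9-O1 would be driven by the emerging triple bond, so that this bond should be considerably stretched. It expected the new C5-O1 bond to be still long and only partly made, and it expected C9-O1 to be the further advanced of the two in bond-order terms.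

The RGD1 data set reports no path followed from this saddle point at a DFT level; it assigned the saddle point to this reaction with a trained classifier. The saddle point and the energies are the set's: electronic energies at B3LYP-D3/TZVP in the gas phase, each side as the set optimised it, each molecule on its own. Ours, at B3LYP-D3(BJ)/def2-SVP on the set's geometries, are the bond orders (Wiberg, IAO basis) and the IAO charges.

What does the four-membered ring look like at the saddle point? The calculation gives lengths of 1.62 Å for C5-O1 and 1.74 Å for C8-C5 and 1.98 Å for C9-O1 at the transition state. On the forming bond: the forecast of 1.95 Å for C5-O1 came out 0.33 Å too long. On the breaking bond to oxygen: the forecast of 1.85 Å for C9-O1 came out 0.13 Å too short, which counts as a hit.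

Distances alone do not say how much of each bond's change is done, and here the bond orders speak. On the oxygen's two bonds: C9-O1 has made 68% of its change in bond order, and C5-O1 has made 61% of its change in bond order. On these two bonds: the blind forecast that C9-O1 would be further along than C5-O1 at the transition state has the numbers leaning in its favour: they put C9-O1 ahead, though not by enough on every measure for a firm call. For the carbon-carbon bond, C8-C5 has made 42% of its change in bond order at the transition state. Of the two breaking bonds, at the transition state, C9-O1 is further along than C8-C5. The fourth edge of the ring appears in the calculation as C9-C8 with a bond order of 2.19 at the transition state. As to where the saddle point stands between the two sides, this is a central transition state.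

How high is the climb? The calculation gives an 88.4 kcal/mol barrier above the reactant. On this height: the blind forecast of 62.0 kcal/mol for the barrier came out 26.4 kcal/mol too low. Comparing the two sides, the calculation gives a 31.5 kcal/mol reaction energy. For the back reaction of the two products it gives a 56.9 kcal/mol reverse barrier above the separate products.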